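`[H]/N=N/[CH:5]=[N:4]\[H].N=[C:3](N)[NH2:9]`

The ring of four reacting atoms, C3, N4, C5 and N9, stands at the saddle point of this step: `[H]/N=N/[CH:5]=[N:4]\[H].N=[C:3](N)[NH2:9]>>[H]/N=N/[CH:5]([NH:4]/[C:3](N)=N/[H])[NH2:9]`. Two carbon-nitrogen bonds form, a carbon-nitrogen bond breaks and a carbon-nitrogen double bond becomes a single bond: this step and the other members of its class, steps that start from two molecules, taken from a public data set and computed anew, share this pattern of bonds. The class takes in which changing bonds share an atom and leaves out all else in a structure; in size the members go up to 10 non-hydrogen atoms.

The first molecule, `[H]/[N:4]=[CH:5]\N=N\[H]`, is an open chain of four non-hydrogen atoms. At one end N4 carries a hydrogen and a double bond to C5; C5 carries a hydrogen of its own and a diazenyl group, two nitrogens joined by a double bond, with a hydrogen on the terminal nitrogen. The second molecule, `N=[C:3](N)[NH2:9]`, is guanidine. Its carbon, C3, carries three nitrogens: an imine nitrogen with one hydrogen, an amino group, and N9, a second amino group with two hydrogens. N4 and C5 come from the first molecule, C3 and N9 from the second. Between the two molecules, N9-C5 forms and C3-N4 forms; C3-N9 breaks, and C5-N4 drops to a single bond. In the product, `[H]/N=N/[CH:5]([NH2:9])[NH:4]/[C:3](N)=N/[H]`, C5 bears four single bonds: to its hydrogen, the diazenyl group, the amino group N9 and N4. N4, with its hydrogen, links C5 to C3, and C3 now bears the imine nitrogen, the remaining amino group and N4.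

Measured from the separated molecules, the two barriers share one level, B3LYP-D3(BJ)/def2-SVP, which also gave geometries and harmonic frequencies; each gas counts as ideal, 1 atm, 298.15 K; in this class two molecules meet at the saddle point. Zero-point energy, thermal enthalpy and entropy all change on the way up; the first two changes, and minus the temperature times the third, make the electronic barrier a free energy of activation. The electronic barrier of this step, 44.8 kcal/mol, becomes 58.8 kcal/mol in free energy: the correction amounts to +14.0 kcal/mol. Two molecules become one unit at the saddle point, so free motion turns into vibration: the entropy term alone comes to +13.7 kcal/mol. The class is counted over 102 steps: their median correction is +13.9 kcal/mol, and four in five of them fall between +12.0 kcal/mol and +15.1 kcal/mol; the step told here lies inside that range. Adding 13.9 kcal/mol to the electronic barrier of each of these steps gave the one in free energy to within 1.9 kcal/mol in at least four cases in five: the margin to keep. For this step the sum is 58.7 kcal/mol, the computed barrier 58.8 kcal/mol: a gap of 0.1 kcal/mol, inside the margin.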